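The forecaster thought at once of a carbon shifting from one end of a two-atom unit to the other. The drawn structures allow that reading: the reactant `[H]/N=C(/C)[CH2:9][N+:8]#[C-:1]` has C9 bonded to N8, with C1 as the terminal atom, and the product `[H]/N=C(/C)[CH2:9][C:1]#[N:8]` has C9 bonded to C1, with N8 at the end. C9-N8 breaks and C9-C1 forms, and the three reacting atoms make a ring of three at the saddle point.

What would have to be known to guess a barrier from this alone? The forecaster reasoned that the old bond to nitrogen should be stretched considerably before the lone pair on C1 could bind C9 effectively. It expected the migrating carbon to carry some cationic character against a cyanide-like partner. The forecaster judged the neighbouring imine group to be electron-withdrawing, so that it should not stabilise that character. It thought that the pi system of the imine might offer slight conjugative help. The forecaster expected these two effects to nearly cancel, which would leave the barrier close to that of a plain alkyl group or slightly below it.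

What of the geometry? The forecaster pictured C9 sitting above the two-atom unit at similar distances from both atoms. It expected the contact to carbon to be slightly shorter than the contact to nitrogen, because the cyanide-like fragment should bind more strongly through its carbon end. With both bonds expected to be partly made to about the same degree, the forecaster concluded that the transition state should be central.

Bond orders (Wiberg, IAO basis) and IAO charges are ours, at B3LYP-D3(BJ)/def2-SVP on the geometries of the RGD1 data set. The saddle point and the energies are that set's own: electronic energies at B3LYP-D3/TZVP in the gas phase, each side as the set optimised it. The set assigned the saddle point to this reaction with a trained classifier, and it reports no path followed from it at a DFT level.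

How long is the new contact at the saddle point? The optimised structure has a C9-C1 distance of 1.84 Å at the transition state. On this forming bond: the forecast of 1.80 Å for C9-C1 came out 0.04 Å too short, which counts as a hit. And the bond that breaks? The same structure shows a C9-N8 distance of 1.86 Å. The forecast of 1.87 Å for C9-N8 came out 0.01 Å too long, which counts as a hit.

Distances alone leave open how much bonding each contact holds. The bond orders come out as a C9-C1 bond order of 0.51 and a C9-N8 bond order of 0.46. As shares of the whole change: C9-C1 has made 46% of its change in bond order, and C9-N8 has made 56% of its change in bond order. For the pair, the two forming and breaking bonds have made 51% of their change in bond order on average, and the analysis adds a synchronicity of 0.91 at the transition state. Where that places the saddle point between the two sides: the blind forecast that the transition state would be central holds: this is a central transition state.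

What remains to ask is the energy. In the calculation the step has a -21.8 kcal/mol reaction energy. The way back meets a reverse barrier of 63.6 kcal/mol above the product. In the forward direction the calculation finds a barrier of 41.8 kcal/mol above the reactant. Against that number, the blind forecast of 37.0 kcal/mol for the barrier came out 4.8 kcal/mol too low.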